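The bonds to watch are all in this drawing: `O=[C:7]1[CH:4]=[C:9](c2ccccc2)[C@H:3]1Cl>>O=[C:7]=[CH:4]/[C:9](c1ccccc1)=[CH:3]/Cl`. C7-C3 breaks. C7-C4 rises to a double bond, C9-C3 rises to a double bond, and C4-C9 drops to a single bond. The starting material is a four-membered ring. Its carbonyl carbon is C7, the phenyl group sits on C9, and the chlorine sits on C3.

As drawn, from left to right, this step is an electrocyclic ring opening of a cyclobutenone to a vinylketene.

When someone quotes me a barrier for a step like this, I want to know what sort of number I am holding. The saddle point and the minima on both sides were optimised at B3LYP-D3(BJ)/def2-SVP, and every other level here is a single point on those same structures. How high is the barrier at each level? What does the reaction energy come to at each? How far does each level sit from the geometry's own?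

For the numbers below, energies are given in electronic energy at B3LYP-D3(BJ)/def2-SVP in the gas phase, unless something else is named, and a barrier is counted from the reactant at its lowest located minimum. On that footing the calculation gives a barrier of 23.4 kcal/mol in electronic energy above the reactant at its lowest located minimum at B3LYP-D3(BJ)/def2-SVP in the gas phase. Take the same structures to the next level and the answer is a barrier of 24.7 kcal/mol in electronic energy above the reactant at its lowest located minimum at PBE0-D3(BJ)/def2-TZVP//B3LYP-D3(BJ)/def2-SVP in the gas phase. A third level, used the same way, returns a barrier of 26.3 kcal/mol in electronic energy above the reactant at its lowest located minimum at ωB97M-V/def2-TZVP//B3LYP-D3(BJ)/def2-SVP in the gas phase. Then come three entries under one name, each with its own basis set. The opening entry of these has a barrier of 28.2 kcal/mol in electronic energy above the reactant at its lowest located minimum at ωB97X-D/def2-SVP//B3LYP-D3(BJ)/def2-SVP in the gas phase. The second stands at a barrier of 26.7 kcal/mol in electronic energy above the reactant at its lowest located minimum at ωB97X-D/def2-TZVP//B3LYP-D3(BJ)/def2-SVP in the gas phase. The third brings a barrier of 27.5 kcal/mol in electronic energy above the reactant at its lowest located minimum at ωB97X-D/6-311+G(d,p)//B3LYP-D3(BJ)/def2-SVP in the gas phase.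

Now the other end of the arrow, the product set against the starting material. The step carries a reaction energy in electronic energy between the separate, relaxed molecules of the two sides at B3LYP-D3(BJ)/def2-SVP in the gas phase that comes to 1.7 kcal/mol. The next level has a reaction energy in electronic energy between the separate, relaxed molecules of the two sides at PBE0-D3(BJ)/def2-TZVP//B3LYP-D3(BJ)/def2-SVP in the gas phase that comes to 4.3 kcal/mol. After that comes a reaction energy in electronic energy between the separate, relaxed molecules of the two sides at ωB97M-V/def2-TZVP//B3LYP-D3(BJ)/def2-SVP in the gas phase that comes to 2.6 kcal/mol. The three entries under one name open with a reaction energy in electronic energy between the separate, relaxed molecules of the two sides at ωB97X-D/def2-SVP//B3LYP-D3(BJ)/def2-SVP in the gas phase that comes to 5.2 kcal/mol. Then stands a reaction energy in electronic energy between the separate, relaxed molecules of the two sides at ωB97X-D/def2-TZVP//B3LYP-D3(BJ)/def2-SVP in the gas phase that comes to 3.4 kcal/mol. The third entry has a reaction energy in electronic energy between the separate, relaxed molecules of the two sides at ωB97X-D/6-311+G(d,p)//B3LYP-D3(BJ)/def2-SVP in the gas phase that comes to 4.6 kcal/mol.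

That leaves the shifts in the barrier, taken in the same order. To begin, in electronic energy in the gas phase, the change from B3LYP-D3(BJ)/def2-SVP to PBE0-D3(BJ)/def2-TZVP//B3LYP-D3(BJ)/def2-SVP raises the barrier, counted from the reactant at its lowest located minimum, by 1.2 kcal/mol. Next, in electronic energy in the gas phase, the change from B3LYP-D3(BJ)/def2-SVP to ωB97M-V/def2-TZVP//B3LYP-D3(BJ)/def2-SVP raises the barrier, counted from the reactant at its lowest located minimum, by 2.8 kcal/mol. Among the three entries under one name, in electronic energy in the gas phase, the change from B3LYP-D3(BJ)/def2-SVP to ωB97X-D/def2-SVP//B3LYP-D3(BJ)/def2-SVP raises the barrier, counted from the reactant at its lowest located minimum, by 4.7 kcal/mol. Then, in electronic energy in the gas phase, the change from B3LYP-D3(BJ)/def2-SVP to ωB97X-D/def2-TZVP//B3LYP-D3(BJ)/def2-SVP raises the barrier, counted from the reactant at its lowest located minimum, by 3.3 kcal/mol. To close the row, in electronic energy in the gas phase, the change from B3LYP-D3(BJ)/def2-SVP to ωB97X-D/6-311+G(d,p)//B3LYP-D3(BJ)/def2-SVP raises the barrier, counted from the reactant at its lowest located minimum, by 4.1 kcal/mol.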